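`CCC(=O)[C:5]1=[CH:3][O:7][C:4]1(C)C>>CCC(=O)[C:5]([CH:3]=[O:7])=[C:4](C)C`

`CC[C:5]1=[CH:3][O:7][C:4]1(C)C>>CC[C:5]([CH:3]=[O:7])=[C:4](C)C`

Each of the two reactions drawn here, read from left to right, is a four-electron ring opening of a 2H-oxete.

The single change between the two structures is the group on C5: a propanoyl group in the propanoyl member, an ethyl group in the ethyl member. Each reactant is a four-membered ring of three carbons and one oxygen, with one double bond in the ring. Going round it, C5 is double-bonded to C3, which carries a hydrogen; C3 is bonded to O7; O7 is bonded to C4, which carries two methyl groups; and C4 is bonded to C5, which completes the ring. In both reactions O7-C4 breaks, and no new bond forms between atoms that were apart. The other ring bonds change as drawn: O7-C3 rises to a double bond, C3-C5 drops to a single bond, and C5-C4 rises to a double bond. The changed group is attached directly to C5. That atom is neither end of the breaking bond, but it is bonded to C4, which is one end of it. Each product is an open chain: C5 bears an aldehyde group made of C3 and O7, keeps its propanoyl or ethyl group, and is double-bonded to C4.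

Every barrier below is an electronic energy at B3LYP-D3(BJ)/def2-SVP; the two barriers have the same kind of zero: the reactant at its lowest located minimum; no structure is optimised anew in the solvent model: the geometries are the gas-phase ones; no lower barrier is named where the two lie within 1.0 kcal/mol.

The propanoyl member's barrier stands at 19.7 kcal/mol and the ethyl member's at 26.1 kcal/mol in the gas phase: the propanoyl member has the lower barrier, by 6.4 kcal/mol.

The barriers in a conductor-like polarizable continuum model of toluene are 18.7 kcal/mol for the propanoyl member and 24.9 kcal/mol for the ethyl member; the gap is 6.2 kcal/mol, and the lower barrier is the propanoyl member's.

With the change of medium the propanoyl member's barrier moves by -1.0 kcal/mol and the ethyl member's by -1.2 kcal/mol; taken as the ethyl member's barrier less the propanoyl member's, the gap is +6.4 kcal/mol in the gas phase and +6.2 kcal/mol in the conductor-like model of toluene, a move of 0.2 kcal/mol.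

For the 368 pairs counted in this class, which 264 reactions make up, 1.0 kcal/mol is the median size of a barrier's move and 0.2 kcal/mol that of a gap's; eight of ten gaps move by 0.5 kcal/mol or less; 296 of the pairs have a gap that is called in the gas phase: in the conductor-like model of toluene the order is kept in 289 of these, turned round in none and too close to call in 7; the count takes in this pair too.

When a further pair of the class is taken up, the gap in the gas phase stands for the gap in the conductor-like model of toluene, give or take 0.5 kcal/mol in eight cases of ten; the barriers themselves move at least twice as far: 1.0 kcal/mol in the median against 0.2 kcal/mol; the 0.5 kcal/mol comes from the spread of the gaps' moves and says nothing of the error of the continuum model.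

Worked on this pair: a move of 0.2 kcal/mol, within the allowance of 0.5 kcal/mol; the propanoyl member has the lower barrier in the gas phase and in the conductor-like model of toluene alike: the order holds.

How often such an estimate holds was counted on some computed cases of the class; for further cases it may hold less often.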